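`C=[CH:1][C:9](C)=[C:7](N)[NH2:4]`

What does this step make and break at its reacting atoms, and how high is its barrier?

Start with the ring of four reacting atoms at the saddle point, C1, N4, C7 and C9, and read them off the drawn reaction: `C=[CH:1][C:9](C)=[C:7](N)[NH2:4]>>C[C:9]#[C:7]N.C=[CH:1][NH2:4]`. A carbon-nitrogen bond forms, a carbon-carbon bond breaks, a carbon-nitrogen bond breaks and a carbon-carbon double bond becomes a triple bond: this pattern the step shares with the other members of its class, steps that start from one molecule, all from a public data set, all recomputed at one level. The sorting looks at the changing bonds and at which of them share an atom, at nothing beyond in the molecule; the members hold up to 10 non-hydrogen atoms.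

The reactant, `C=[CH:1][C:9](C)=[C:7](N)[NH2:4]`, is a single open-chain molecule. C7 and C9 share a double bond. C9 carries a methyl group and a vinyl group, and C1 is the inner carbon of that vinyl group, bearing one hydrogen and a double bond to a terminal methylene. C7 carries two amino groups, and N4 is the nitrogen of one of them. As drawn, the four reacting atoms form a chain running C1, C9, C7, N4, and its two ends, C1 and N4, are unbonded.

Two bonds break in this step: C9-C1 and C7-N4. One bond forms: N4-C1. C7-C9 rises to a triple bond. One molecule gives two: in `C[C:9]#[C:7]N`, the new triple bond joins C9, which now bears only the methyl group besides, to C7, which now bears one amino group; in `C=[CH:1][NH2:4]`, the new bond puts the amino group of N4 on C1.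

In this class one molecule passes through the saddle point; level, geometries and harmonic frequencies: B3LYP-D3(BJ)/def2-SVP; an ideal gas, 298.15 K, 1 atm; barriers count from the minimum at the reactant end of the path. To reach a free energy of activation the electronic barrier is corrected for zero-point energy, for thermal enthalpy and, through minus the temperature times its change, for entropy. -2.4 kcal/mol: that is the correction of this step, whose barrier is 97.2 kcal/mol in electronic energy and 94.8 kcal/mol in free energy. The class is counted over 50 steps: their median correction is -2.6 kcal/mol, and four in five of them fall between -4.0 kcal/mol and -1.3 kcal/mol; the step told here lies inside that range. On a further step of the class take 2.6 kcal/mol off the electronic barrier and keep a margin of 1.4 kcal/mol: that held in at least four of five counted steps. Applied here the rule yields 94.6 kcal/mol, the calculation 94.8 kcal/mol; that leaves 0.2 kcal/mol, which is inside the margin.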